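Across `C[SiH:1](C)[O:3]/[CH:8]=[CH:2]\[C:5](C(F)F)=[O:4]>>C[SiH:1](C)[O:4]/[C:5](C(F)F)=[CH:2]\[CH:8]=[O:3]`, O4-Si1 forms and O3-Si1 breaks. As drawn, from left to right, this step is a 1,5-shift of a silyl group between the two oxygens of a silyl enol ether of a 1,3-dicarbonyl compound.

Note to self: read the reactant along its chain. Si1 carries two methyl groups and one hydrogen, and its fourth bond goes to O3. O3 is bonded to C8, a vinyl carbon with one hydrogen. C8 is double-bonded to C2, which also has one hydrogen and a single bond to C5. C5 is a ketone carbon, with a double bond to O4 and the difluoromethyl group as its other substituent. The C8-C2 double bond is drawn cis, with O3 and C5 on the same side. So the reactant has an open chain of five heavy atoms, O3, C8, C2, C5 and O4, with silicon on the O3 end and a carbonyl oxygen at the O4 end. The drawing has no ring and no formal charges.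

Now bond by bond. O4-Si1 is the new bond and O3-Si1 is lost: one bond forms, one breaks, and both are at silicon. Four other bonds along the chain change order in the drawing. C5-C2 rises to a double bond. C8-O3 rises to a double bond. O4-C5 drops to a single bond. C2-C8 drops to a single bond. Si1 keeps its two methyl groups and its hydrogen, C5 keeps the difluoromethyl group, and C8 and C2 keep their hydrogens, so the two sides are isomers.

New in the product: an aldehyde at C8 with O3 as its carbonyl oxygen, and a silyl ether oxygen, O4, on C5, whose double bond to C2 is drawn with O4 and C8 cis.

Counted from the reactant at its lowest located minimum; in this class one molecule passes through the saddle point; all at B3LYP-D3(BJ)/def2-SVP, geometries and harmonic frequencies too, as an ideal gas at 298.15 K and 1 atm. The Gibbs free energy of activation is the electronic barrier plus the changes in zero-point energy and thermal enthalpy, plus the entropy term, which is minus the temperature times the change in entropy. 9.6 kcal/mol in electronic energy, 11.6 kcal/mol in free energy: a correction of +2.0 kcal/mol. One molecule keeps its translation and nearly all its rotation: the entropy term alone comes to +2.8 kcal/mol. Over 106 counted reactions of the class: a median of +1.2 kcal/mol, +0.4 kcal/mol to +2.2 kcal/mol for four in five; here it lies inside that range. For a further reaction of the class: its electronic barrier plus 1.2 kcal/mol, margin 1.0 kcal/mol: enough in at least four of five counted reactions. This reaction's own sum, 10.8 kcal/mol, misses the computed 11.6 kcal/mol by 0.8 kcal/mol: inside the margin.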